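The question is how high the barrier of the step `C[C:4]1=[CH:5][CH2:7][S:9](=O)(=O)[C@H:2]1C>>C/[C:4]([CH:5]=[CH2:7])=[CH:2]/C.O=[S:9]=O` stands, how long C7-S9 and C2-S9 are at its transition state, and where along the path that transition state lies.

The forecaster could see the drawn structures, the bonds that change, the level and the medium; it could see no number of the calculation. As drawn, from left to right, this step is a cheletropic loss of sulfur dioxide from a 3-sulfolene to a diene. The reactant is a five-membered ring. In it, S9 carries two oxygens and is bonded to C2 and C7, a double bond joins C4 and C5, C2 and C4 each bear a methyl group, and C7 is a methylene end. C7-S9 and C2-S9 break, C7-C5 rises to a double bond, C4-C2 rises to a double bond, and C5-C4 drops to a single bond.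

The forecaster reasoned that both carbon-sulfur bonds would break in one motion. It thought the loss was allowed by orbital symmetry, and it reasoned that no forbidden crossing would raise the cost. The forecaster argued that the barrier would come from stretching two strong bonds while the diene was still only partly conjugated. It expected the methyl group on C4 to pull the barrier down slightly by making the emerging diene more substituted. The forecaster reasoned that the bond from the more substituted carbon C2 would be the weaker one. It expected the developing allylic character at C2 to be better stabilised as well. C2-S9 should therefore be stretched further at the transition state, while C7-S9, breaking from an unsubstituted methylene, should stay somewhat shorter. Both bonds would have to stretch before the new conjugation paid back, and the forecaster concluded that the transition state should be central. The forecaster inferred from all this a barrier, a length for each breaking bond and that central position.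

The answer starts with the energies. Here, what follows is electronic energy at ωB97M-V/def2-TZVP on geometries from B3LYP-D3(BJ)/def2-SVP in the gas phase wherever nothing else is named, with each barrier counted from the reactant at its lowest located minimum. For the step as a whole, the calculation assigns a reaction energy in electronic energy between the separate, relaxed molecules of the two sides at ωB97M-V/def2-TZVP//B3LYP-D3(BJ)/def2-SVP in the gas phase that comes to 19.7 kcal/mol. The climb to the saddle point is a barrier in electronic energy above the reactant at its lowest located minimum at ωB97M-V/def2-TZVP//B3LYP-D3(BJ)/def2-SVP in the gas phase that comes to 38.5 kcal/mol. The blind forecast of 33.0 kcal/mol for the barrier in electronic energy above the reactant at its lowest located minimum at ωB97M-V/def2-TZVP//B3LYP-D3(BJ)/def2-SVP in the gas phase was 5.5 kcal/mol too low.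

The geometry comes next. The saddle point carries a single imaginary frequency of 285i cm-1, and the path runs in one stage. On the methylene side of the ring, the optimised structures have C7-S9 measuring 1.84 Å at the reactant end of the path and C7-S9 measuring 2.48 Å at the transition state. The forecast of 2.35 Å for C7-S9 was 0.13 Å too short, which counts as a hit. On the methyl-bearing side stand C2-S9 measuring 1.85 Å at the reactant end of the path and C2-S9 measuring 2.18 Å at the transition state. The forecast of 2.50 Å for C2-S9 was 0.32 Å too long. Side by side, C7-S9 at the transition state, 2.48 Å, is longer than C2-S9, 2.18 Å.

The last part of the question concerns position on the path. For this, charges are IAO charges and bond orders are Wiberg bond orders in the IAO basis, at B3LYP-D3(BJ)/def2-SVP. The two breaking bonds show a C7-S9 bond order of 0.27 at the transition state and a C2-S9 bond order of 0.42. The carbon chain of the emerging diene has a C7-C5 bond order of 1.45, a C4-C2 bond order of 1.27 and a C5-C4 bond order of 1.45. On the sulfur, the calculation assigns S9 with a charge of 1.90 e at the reactant end of the path and S9 with a charge of 1.49 e at the transition state. The methylene carbon has C7 with a charge of -0.44 e at the reactant end of the path and C7 with a charge of -0.30 e at the transition state. The methyl-bearing carbon has C2 with a charge of -0.28 e at the reactant end of the path and C2 with a charge of -0.19 e at the transition state. In the motion across the saddle point, C7-S9 makes up 50% of the stretching of the two breaking bonds in the imaginary mode, and C2-S9 makes up 50% of the stretching of the two breaking bonds in the imaginary mode. Along the scale of bond order, C7-S9 has covered 64% of the way to its product bond order at the transition state, and C2-S9 has covered 45% of the way to its product bond order. C7-S9 is further along than C2-S9 at the transition state. On average the two breaking bonds stand at 55% of their change in bond order at the transition state. The blind forecast that the transition state would be central holds: the transition state is central.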